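Here is the problem as it is set. Take the ring opening `O=[C:4]1[CH:8]=[CH:7][NH:6]1>>[H]/[N:6]=[CH:7]/[CH:8]=[C:4]=O`. How high is the barrier, and what is the reaction energy? The energies are electronic energies at B3LYP-D3/TZVP in the gas phase, each side as the set optimised it: the energies and the saddle point come from the RGD1 data set, which assigned the saddle point to this reaction with a trained classifier and reports no path followed from it at a DFT level. Ours are the bond orders (Wiberg, IAO basis) and the IAO charges, at B3LYP-D3(BJ)/def2-SVP on the set's geometries.

Begin with the drawn structures. The reactant `O=[C:4]1[CH:8]=[CH:7][NH:6]1` is a ring of four atoms: the carbonyl carbon C4, then C8, C7 and N6. In the product `[H]/[N:6]=[CH:7]/[CH:8]=[C:4]=O` the chain is open. Which bond has to go? N6-C4 breaks. What happens to the other three? C4-C8 rises to a double bond, C7-C8 drops to a single bond, and N6-C7 rises to a double bond. At the transition state the reacting atoms form a ring of four atoms.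

What would you expect without a computer? The forecaster reasoned that the small ring and its poor cyclic conjugation destabilise the reactant. It thought that the lone pair on nitrogen would allow a nearly flat transition state and spare the twisting of a hydrocarbon ring. The forecaster argued that the amide stabilisation would be given up and that the product should lie close to the reactant in energy. The barrier was expected between that of the hydrocarbon ring and that of the oxygen analogue. For the breaking bond the forecaster assumed the stretch usual for openings of four-membered rings.

Now the saddle point itself. How long is the breaking bond there? The optimised structure has N6-C4 measuring 1.85 Å at the transition state, with a bond order of 0.54 for N6-C4. On that distance, the forecast of 2.10 Å for N6-C4 is 0.25 Å longer than the calculated value. As a share, N6-C4 stands at 51% of its change in bond order, and the saddle point is central.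

How high is the climb? The calculation finds a barrier of 6.2 kcal/mol above the reactant. The blind forecast of 28.0 kcal/mol for the barrier lies 21.8 kcal/mol over the calculated value. Between the two sides you get a reaction energy of -12.8 kcal/mol. At this level the product lies lower, relative to the reactant, than the forecaster expected. For the way back, closing the ring has a reverse barrier of 19.1 kcal/mol above the product.

The answer: a barrier of 6.2 kcal/mol above the reactant at B3LYP-D3/TZVP; a reaction energy of -12.8 kcal/mol at B3LYP-D3/TZVP.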